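In `[CH:9]#[N+:4][CH2-:5].NC(=O)[CH:7]=[CH2:1]>>NC(=O)[C@@H:7]1[CH:9]=[N:4][CH2:5][CH2:1]1`, the bonds to be made are C9-C7 and C5-C1, and no atom leaves its partner.

As drawn, from left to right, this step is a 1,3-dipolar cycloaddition of a nitrile ylide to an alkene.

What is the first molecule? `[CH:9]#[N+:4][CH2-:5]` is the nitrile ylide: C9 carries one hydrogen and a triple bond to N4, N4 bears the positive charge, and C5, a methylene end, bears the negative charge.

What is the second? `[CH2:1]=[CH:7]C(N)=O` is acrylamide: C7 and C1 share a double bond, C1 is a terminal methylene, and C7 carries one hydrogen and the amide group.

What stands on the product side? `NC(=O)[C@@H:7]1[CH:9]=[N:4][CH2:5][CH2:1]1` is a neutral five-membered ring that runs C7, C9, N4, C5, C1. In it, C7-C1 drops to a single bond, and the carbon-nitrogen triple bond of the ylide is a double bond between C9 and N4. C7 is a stereocentre that keeps the amide group and its hydrogen.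

One set of geometries, optimised at B3LYP-D3(BJ)/def2-SVP, serves both levels; a reaction energy is the difference between the separate, relaxed molecules of the two sides; electronic energies in the gas phase are used throughout.

At B3LYP/def2-SVP this step's reaction energy is -64.4 kcal/mol; at B3LYP-D3(BJ)/def2-SVP it is -69.8 kcal/mol: a shift of -5.4 kcal/mol.

Among the 262 steps counted for this class, the median shift is -7.4 kcal/mol and eight of ten fall between -9.0 kcal/mol and -6.1 kcal/mol; this step, one of those counted, lies over that span.

For a further step in this class, the estimate of the reaction energy at B3LYP-D3(BJ)/def2-SVP is the value at B3LYP/def2-SVP less 7.4 kcal/mol, usually to within 1.6 kcal/mol (how far the span above reaches from its median); such a margin covers the move from one level to the other and says nothing of the error left at the second.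

Worked on this step, -64.4 kcal/mol less 7.4 kcal/mol makes -71.8 kcal/mol; at B3LYP-D3(BJ)/def2-SVP the calculation gives -69.8 kcal/mol; the difference, 2.0 kcal/mol, is outside the margin.

How often such an estimate holds was counted on some computed cases of the class; for further cases it may hold less often.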